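`Fc1ccc([N:4]=[N+:6]=[N-:5])cc1.COC[CH:8]=[CH2:1]>>COC[C@H:8]1[N:5]=[N:6][N:4](c2ccc(F)cc2)[CH2:1]1`

`CC(C)(C)[N:4]=[N+:6]=[N-:5].COC[CH:8]=[CH2:1]>>COC[C@H:8]1[N:5]=[N:6][N:4](C(C)(C)C)[CH2:1]1`

The two reactions drawn here belong to one class: read from left to right, each is a 1,3-dipolar cycloaddition of an azide to an alkene.

The 4-fluorophenyl member and the tert-butyl member share the same alkene, allyl methyl ether, and the same azide chain of three nitrogens. In that chain, N4 carries the substituent, N6 is the central nitrogen with the formal plus charge, and N5 is the end nitrogen with the formal minus charge. In the alkene, C1 is the bare methylene end and C8 is the inner carbon, which carries the methoxymethyl side chain.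

In both reactions two bonds form: N4-C1 and N5-C8. Each end of the azide chain joins one end of the alkene, so the substituted nitrogen goes to the methylene carbon and the end nitrogen goes to the carbon with the side chain. C1-C8 drops to a single bond, and N4-N6 drops to a single bond. No bond is drawn breaking, and the two molecules become one.

The one group that changes sits on N4, an atom that gains a bond. In the 4-fluorophenyl member it is a benzene ring with fluorine across the ring from N4. In the tert-butyl member it is a tert-butyl group, bound through its central carbon.

Each product is a five-membered ring of N4, N6, N5, C8 and C1, with a double bond between N5 and N6. The methoxymethyl side chain stands on C8, and the changed group stays on N4.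

A gap is called only where it is larger than 1.0 kcal/mol; the barriers are given in electronic energy, all of them at B3LYP-D3(BJ)/def2-SVP; a barrier means, for both members, the height above the separated molecules; the geometries come from the gas phase for both media. In the gas phase one finds a barrier of 11.8 kcal/mol for the 4-fluorophenyl member and of 14.3 kcal/mol for the tert-butyl member, a gap of 2.5 kcal/mol with the 4-fluorophenyl member as the lower. In a conductor-like polarizable continuum model of acetonitrile the barrier is 13.7 kcal/mol for the 4-fluorophenyl member and 15.4 kcal/mol for the tert-butyl member; the gap is 1.7 kcal/mol, and the lower barrier is the 4-fluorophenyl member's. The barriers move by +1.9 kcal/mol for the 4-fluorophenyl member and by +1.1 kcal/mol for the tert-butyl member between the gas phase and the conductor-like model of acetonitrile; the gap between the two, counted as the tert-butyl member's barrier less the 4-fluorophenyl member's, changes from +2.5 kcal/mol to +1.7 kcal/mol, by 0.8 kcal/mol. With 490 pairs of 505 reactions of this class counted, a gap moves by 0.5 kcal/mol in the median where a barrier moves by 1.4 kcal/mol (sizes alone), and by 1.1 kcal/mol or less in eight pairs of ten; the order that is called in the gas phase, in 278 pairs, stands in the conductor-like model of acetonitrile in 228, is turned round in none and is too close to call in 50; this pair is one of those counted. Should a further pair of this class come up, the gap in the conductor-like model of acetonitrile is usually found within 1.1 kcal/mol of the gap in the gas phase; a single barrier is another matter: its median move, 1.4 kcal/mol, is at least twice the gap's, 0.5 kcal/mol; none of these numbers says how accurate the continuum model is. Here the gap moves by 0.8 kcal/mol, which is within the allowance of 1.1 kcal/mol; and the order stands: the lower barrier is the 4-fluorophenyl member's in the gas phase and in the conductor-like model of acetonitrile.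

How often such an estimate holds was counted on some computed cases of the class; for further cases it may hold less often.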